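The reactant `Oc1ccc(/[CH:6]=[CH:4]/[CH:7]=[CH:8]\[CH:9]=[CH2:2])cc1` is an open chain of six carbon atoms, C6, C4, C7, C8, C9 and C2, drawn with three double bonds that alternate with single bonds. C6 carries a benzene ring whose hydroxyl group stands opposite the chain. C2 is a methylene end. The middle double bond, C8-C7, is drawn cis, the one at the aryl end trans.

What has to happen on the way to `Oc1ccc([C@H:6]2[CH2:2][CH:9]=[CH:8][CH:7]=[CH:4]2)cc1`? C2-C6 forms, so the chain closes to a six-membered ring. C2-C9, C8-C7 and C4-C6 each drop to a single bond as drawn. C9-C8 and C7-C4 each rise to a double bond. No bond of the chain breaks.

How would one picture the course from these structures alone? The forecaster reasoned that one new bond and three shifting double bonds should change in a single cyclic event, so the path would run in one stage with no intermediate. It reasoned that the two chain ends would have to twist while the new bond is partly made, so the transition state should be central. For the height of the barrier the forecaster thought of the closure of the bare chain, and it expected only a small shift from one aryl group, which it mistakenly took to be remote, though the group sits directly on C6, an end of the new bond.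

Two conventions come before any number. For the energies, what follows is electronic energy at B3LYP-D3(BJ)/def2-SVP in the gas phase wherever nothing else is named, with each barrier counted from the minimum at the reactant end of the path. For the bonds, bond orders are Wiberg bond orders in the IAO basis and charges are IAO charges.

Where do the two chain ends stand on the climb? The distance to watch is the one between the methylene carbon and the aryl-bearing carbon: 25% into the stretch of the path in which the bonds change, the electronic energy at B3LYP-D3(BJ)/def2-SVP in the gas phase stands at 15.5 kcal/mol above the minimum at the reactant end of the path; C2-C6 is 2.52 Å long (bond order 0.16).

Where is the top? In the calculation the transition state lies at 46% of the stretch of the path in which the bonds change. On its position, the blind forecast that the transition state would be central does not hold: judged by how far the bond changes have come, the transition state is early.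

How high is that top? The path passes over an 18.9 kcal/mol barrier in electronic energy above the minimum at the reactant end of the path at B3LYP-D3(BJ)/def2-SVP in the gas phase. A single-point energy on the same geometries yields a 21.1 kcal/mol barrier in electronic energy above the minimum at the reactant end of the path at ωB97M-V/def2-TZVP//B3LYP-D3(BJ)/def2-SVP in the gas phase. As for the height, the blind forecast of 30.0 kcal/mol for the barrier in electronic energy above the minimum at the reactant end of the path at B3LYP-D3(BJ)/def2-SVP in the gas phase lies 11.1 kcal/mol over the calculated value.

Does anything interrupt the way from the top to the ring? The blind forecast that the path would run in one stage holds: the path has a single stage.

What remains is to look at the new bond close to the product end, where 98% into the stretch of the path in which the bonds change, the electronic energy at B3LYP-D3(BJ)/def2-SVP in the gas phase stands at 5.0 kcal/mol below the minimum at the reactant end of the path; C2-C6 is 1.69 Å long (bond order 0.93).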